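How high is the barrier for this step? I start with the drawing: `O=C1C[C@@H]([C@@H]2CCCC[C:8]2=[O:2])C(=O)N1c1ccccc1.[MnH:7]<-1<-2(<-[NH:1](CC[P:3]2(C)C)CC[P:4]1(C)C)(<-[C-]#[O+])<-[C-]#[O+]>>[Mn+:7]<-1<-2(<-[C-]#[O+])(<-[C-]#[O+])<-[P:3](C)(CC[NH:1]1CC[P:4]2(C)C)C.O=C1C[C@@H]([C@@H]2CCCC[C@@H:8]2[O-:2])C(=O)N1c1ccccc1`

The step is the shift of a hydride from a pincer complex of manganese to a carbonyl group, as far as the ion pair. I want a number for it. The source of the energies and coordinates is OrbMol v2 (a neural network potential). Now the metal. The ligands of Mn7 at the start include two carbon monoxide ligands and an amine pincer with two dimethylphosphino arms. H7 sits on Mn7, and H1 sits on N1 of that pincer. The partner is a cyclohexanone, with C8 as its carbonyl carbon and O2 as its oxygen. The ring carbon next to C8 carries a five-membered imide ring with a phenyl group on its nitrogen. At the start the two drawn molecules make up a single complex. By the drawing, C8-H7 forms, and Mn7-H7 breaks. The complex was computed as a singlet at all three points.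

The forecaster saw the drawing, the kind of step, the method and a note on the starting form, but no number. The forecaster judged the manganese electron-rich, with the phosphino arms and the neutral amine pushing density onto H7 and making it quite hydridic. It reasoned that the carbon monoxide ligands would still stabilise the cation left behind, and that the methyl groups on phosphorus left C8 open to approach. It rated the cyclohexanone carbonyl only moderately electrophilic and somewhat hindered by the ring substituent beside it, with slight inductive help from the imide. It expected H1 to hydrogen-bond to O2 from the start and to tighten greatly as O2 gained negative charge, keeping the charges together so that ion-pair attraction paid back most of the cost of separating them. It still judged a bare alkoxide and a five-coordinate cation less stable than the neutral hydride and ketone, and it forecast a moderately uphill step with a modest barrier. From that uphill step it inferred a somewhat late saddle point, with C8-H7 already well formed and Mn7-H7 stretched.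

Now the calculation. OrbMol v2 approximates ωB97M-V/def2-TZVPD, and a small network taught at that level on like steps corrected the electronic energies. I take the energies in order. Values are gas-phase electronic energy, measured from the first minimum. I read off a barrier of 6.7 kcal/mol. The start is one located arrangement of the partners, in one conformer, which need not be the lowest. I set the forecast beside it. For the barrier the guess came to 13.0 kcal/mol, 6.3 kcal/mol too high. The second minimum sits 1.9 kcal/mol above the first. That leaves a return barrier of 4.8 kcal/mol. For the end minus the start the guess came to 7.0 kcal/mol, 5.1 kcal/mol too high. Zero-point energy is left out of the electronic energies, while a hydrogen moves in this step.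

I follow the hydrogen on its way from metal to carbon. C8-H7 reads 1.66 Å at the saddle point. The guess for C8-H7 at the saddle point, 1.50 Å, turned out 0.16 Å too short. At the transition state Mn7-H7 is 1.73 Å. The guess of 1.73 Å for Mn7-H7 at the saddle point met the computed value. Next I turn to the other hydrogen, H1, the one on N1. At the saddle point N1-H1 measures 1.03 Å. O2···H1 stands at 1.74 Å at the saddle. O2-C8 is 1.25 Å in the transition structure. Then the pincer atoms on the metal. Mn7-N1 is 2.14 Å in the transition structure. Mn7-P3 is 2.26 Å in the transition structure. Mn7-P4 is 2.26 Å at the transition state.

The end of the step comes last. It is not drawn, but at the end H7 is still held by Mn7 as well. At the end H1 is still on N1 and holds O2, and the two ions lie together as a pair. Bond lengths at the start and the end are left out, as too few were checked.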